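`Clc1ccccc1[C:4]#[N+:3][O-:5].C[C:1]#[C:9]Br`

Both reactions start from the same nitrile oxide, `[O-][N+]#Cc1ccccc1Cl`, and from an alkyne that carries a methyl group on C1. The bromo member is drawn as `Clc1ccccc1[C:4]#[N+:3][O-:5].C[C:1]#[C:9]Br>>C[c:1]1[o:5][n:3][c:4](-c2ccccc2Cl)[c:9]1Br`, and the methoxy member as `Clc1ccccc1[C:4]#[N+:3][O-:5].CO[C:9]#[C:1]C>>CO[c:9]1[c:4](-c2ccccc2Cl)[n:3][o:5][c:1]1C`. In both drawings C4-C9 and O5-C1 form, and these two new bonds close the ring of the product. C4-N3 and C9-C1 are triple bonds as drawn in the reactants, and both stand in the ring of the product. The one change is the group on C9: a bromine atom in one member, a methoxy group in the other. That group stands directly on an atom that takes up a new bond in the step, and the methyl group on the neighbouring C1 stays the same.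

The forecaster reasoned from the structures that the nitrile oxide would have an electrophilic carbon and a nucleophilic oxygen. It reasoned, probably mistakenly, that the methoxy group would push density toward C9 and that C9 should accept density from C4; methoxy in fact enriches the far carbon, C1, and C4 is the electrophilic end of the nitrile oxide. It judged this pairing to be mismatched for the methoxy alkyne. The forecaster expected weaker, mostly inductive polarization in the bromo alkyne and thought that the polarizable bromine could accommodate the charge developing on C9. The forecaster concluded that the bromo member would have the lower barrier and that the inverted polarization of the methoxy member would open a gap between the two.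

Here the level is ωB97M-V/def2-TZVP//B3LYP-D3(BJ)/def2-SVP in the gas phase, energies are told in electronic energy and a barrier is measured from the separated molecules, save where something else is named. Now the two barriers. The blind forecast that the bromo member would have the lower barrier holds: the barrier in electronic energy above the separated molecules at ωB97M-V/def2-TZVP//B3LYP-D3(BJ)/def2-SVP in the gas phase for the methoxy member, 16.2 kcal/mol, is higher than that for the bromo member, 15.0 kcal/mol. As for the size of the gap, the blind forecast of 2.0 kcal/mol for the gap by which the bromo member would lie below the other, both barriers taken in electronic energy above the separated molecules at ωB97M-V/def2-TZVP//B3LYP-D3(BJ)/def2-SVP in the gas phase, came out 0.8 kcal/mol too large, which counts as a hit. Going from bromine to methoxy on C9, the barrier in electronic energy above the separated molecules at ωB97M-V/def2-TZVP//B3LYP-D3(BJ)/def2-SVP in the gas phase of the methoxy member lies 1.2 kcal/mol above that of the bromo member.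

Next come the transition states, where the reacting atoms form a ring of five atoms in each member. By bond order is meant the Wiberg bond order in the IAO basis, at B3LYP-D3(BJ)/def2-SVP. The bond to ask about is C4-C9, formed at the carbon that carries the varied group; O5-C1 is its partner in the same step. C4-C9 and O5-C1 are about equally far along at the transition state of the bromo member. The two members are about the same in the mean share of their change in bond order that the two forming bonds have made, the share of its change in bond order that C4-C9 has made, the share of its change in bond order that O5-C1 has made and the synchronicity, all at the transition state. The transition state is early in both members.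

The step ends at the closed ring of each product, and the reaction energy in electronic energy between the separate, relaxed molecules of the two sides at ωB97M-V/def2-TZVP//B3LYP-D3(BJ)/def2-SVP in the gas phase for the bromo member, -87.2 kcal/mol, and that for the methoxy member, -87.5 kcal/mol, are about the same. A second pair of barriers stands beside the first: the barrier in electronic energy above the separated molecules at B3LYP-D3(BJ)/def2-SVP in the gas phase for the bromo member, 11.2 kcal/mol, and that for the methoxy member, 12.0 kcal/mol, are about the same.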